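Let us put the two structures on the board and begin where the forecaster began. On seeing them, the forecaster thought of an alkyl group that would migrate from the nitrogen of an isocyanide to its terminal carbon. The reactant is `C1COC([CH2:3][N+:9]#[C-:8])O1` and the product is `C1COC([CH2:3][C:8]#[N:9])O1`. What we can read off the drawing is plain enough. C3 is a methylene carbon, joined on one side to the acetal carbon of a five-membered dioxolane ring and on the other side to N9. N9 carries a formal positive charge and C8 a formal negative one. In the product C3 is attached to C8, and the formal charges are gone. C3-N9 breaks and C3-C8 forms.

The forecaster pictured a shift in which C3 would bridge N9 and C8 while the link between those two atoms stayed intact. It reasoned that the migrating carbon should have to detach partly from nitrogen before it bonds to carbon. The forecaster argued that an alkyl group would have no lone pair and no pi system to stabilise the bridging arrangement, so the climb should be costly. The ring oxygens were thought to be two bonds removed from C3, and their help was expected to take only a small amount off the barrier.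

On geometry, the forecaster expected C3 to sit over the middle of the cyano unit, with both partial bonds stretched. It reasoned that carbon-carbon bonds should be longer than carbon-nitrogen bonds, and it expected the new bond to be the longer of the two at the saddle point. The forecaster judged that a bridged geometry should be central in character.

Now we turn to the calculation, and we start with the path itself: the path runs in one stage. For reference, the optimised reactant has C3-N9 measuring 1.42 Å at the reactant end of the path, and the other end has C3-C8 measuring 1.46 Å at the product end of the path. At the saddle point we find C3-C8 measuring 1.80 Å at the transition state. On that distance, the forecast of 1.95 Å for C3-C8 was 0.15 Å too long, which counts as a hit. The bond to nitrogen comes next, with C3-N9 measuring 1.85 Å. The forecast of 1.85 Å for C3-N9 was exactly right, which counts as a hit.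

How far have the two bonds come by that point? A word on definitions before we answer: the bond orders are of Wiberg's kind, in the IAO basis and the charges are IAO charges, at B3LYP-D3(BJ)/def2-SVP. The saddle point shows a C3-C8 bond order of 0.54 at the transition state and a C3-N9 bond order of 0.45. Put as progress, C3-C8 stands at 50% of its change in bond order, and C3-N9 stands at 57% of its change in bond order. Over the pair, on average the two forming and breaking bonds stand at 53% of their change in bond order, and the computed structure carries a synchronicity of 0.94 at the transition state. As for where the saddle point lies along the path, the blind forecast that the transition state would be central holds: the saddle point is central.

The charges are quickly told. We see C3 with a charge of -0.16 e at the reactant end of the path, then C3 with a charge of -0.16 e at the transition state. For nitrogen the calculation has N9 with a charge of -0.11 e at the reactant end of the path, then N9 with a charge of -0.20 e at the transition state.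

That leaves the energies, and here we fix our convention: the level is ωB97M-V/def2-TZVP//B3LYP-D3(BJ)/def2-SVP in the gas phase and the energies are given in electronic energy, unless something else is named; a barrier is counted from the minimum at the reactant end of the path. Between the two ends we get a -21.2 kcal/mol reaction energy in electronic energy between the minima at the two ends of the path at ωB97M-V/def2-TZVP//B3LYP-D3(BJ)/def2-SVP in the gas phase. The climb to the bridged structure comes out as a barrier of 39.4 kcal/mol in electronic energy above the minimum at the reactant end of the path at ωB97M-V/def2-TZVP//B3LYP-D3(BJ)/def2-SVP in the gas phase. Concerning that height, the blind forecast of 38.0 kcal/mol for the barrier in electronic energy above the minimum at the reactant end of the path at ωB97M-V/def2-TZVP//B3LYP-D3(BJ)/def2-SVP in the gas phase was 1.4 kcal/mol too low, which counts as a hit.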